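The bonds that have to be made in `C[C:4]#[N+:8][S-:7].CO[CH:2]=[CH2:9]>>CO[C@H:2]1[S:7][N:8]=[C:4](C)[CH2:9]1` are C4-C9 and S7-C2. As drawn, from left to right, this step is a 1,3-dipolar cycloaddition of a nitrile sulfide to an alkene. The left-hand molecule is the nitrile sulfide, a chain of C4, N8 and S7 with a methyl group on C4, a triple bond C4-N8, a formal positive charge on N8 and a formal negative charge on the terminal S7. Its partner is methyl vinyl ether, whose double bond joins C2, which bears the methoxy group and one hydrogen, to the methylene end C9. The product is a five-membered ring of C2, S7, N8, C4 and C9 with no formal charges. No bond is gone outright from the drawing. C9-C2 drops to a single bond, and C4-N8 is a double bond in the ring. C9 is a ring methylene group, and C2, bonded to S7, C9, the methoxy oxygen and one hydrogen, is a stereocentre, drawn as one configuration. All energies are electronic energies in the gas phase; each reaction energy is taken between the separate, relaxed molecules of the two sides; both levels are run on one set of geometries, from B3LYP-D3(BJ)/def2-SVP. This step's reaction energy is -43.2 kcal/mol at M06-2X/def2-TZVP and -49.2 kcal/mol at ωB97M-V/def2-TZVP: the reaction energy shifts by -6.0 kcal/mol. In this class, with 792 steps counted, the same change of level shifts the reaction energy by -6.0 kcal/mol in the median, by -6.6 kcal/mol to -5.3 kcal/mol in eight of ten; among those counted, this step lies inside that span. Given a further step of the class, the estimate of the reaction energy at ωB97M-V/def2-TZVP is the value at M06-2X/def2-TZVP less 6.0 kcal/mol, allowing 0.7 kcal/mol (how far the span above reaches from its median); such a margin covers the move from one level to the other and says nothing of the error left at the second. Worked on this step, -43.2 kcal/mol less 6.0 kcal/mol makes -49.2 kcal/mol: the value at ωB97M-V/def2-TZVP, to the tenth.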